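A first look at the structures goes to the ester group on its five-membered ring: `CO[C:2](=O)[C@@:8]1(C)[CH:7]=[CH:5][C:1](c2ccccc2F)=[CH:4]1>>CO[C:2](=O)[C@@H:7]1[C:8](C)=[CH:4][C:1](c2ccccc2F)=[CH:5]1`. As drawn, from left to right, this step is a [1,5]-sigmatropic shift of an acyl group around a cyclopentadiene ring. The ring holds C1, C4, C5, C7 and C8. In the reactant the ester carbon C2, which carries the carbonyl oxygen and the methoxy oxygen, is bonded to the ring carbon C8. C8 also bears a methyl group, and C1 bears the fluorophenyl group. In the product C2 is bonded to C7, which keeps its hydrogen, and C8 is a methyl-bearing alkene carbon. C2-C8 breaks and C2-C7 forms. As drawn, C8-C4 and C5-C1 rise to double bonds, while C7-C5 and C1-C4 drop to single bonds.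

The forecaster pictured C2 bridging C7 and C8 roughly symmetrically in the transition state. Both distances were expected to be long. The forecaster reasoned that the carbonyl pi system could accept electron density from the diene in the bridged geometry. The forecaster argued that this should make the ester a better migrating group than a simple alkyl. The fluorophenyl group on C1 was thought to stay conjugated with the diene throughout. The forecaster concluded that this group should tune the barrier only modestly. The methyl group would end up on a double bond, and the forecaster inferred that this should stabilise the product. The step should therefore be somewhat exothermic. An exothermic step should place the transition state a little toward the reactant side. The breaking C2-C8 bond should then be somewhat shorter than the forming C2-C7 bond. The forecaster judged that difference to be small and concluded that the transition state would be central. A figure for the barrier and a length for each of the two bonds would complete the forecast.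

The calculation locates a saddle point with a single imaginary frequency of 620i cm-1. The path has a single stage. C2-C7 makes up 52% of the stretching of the two forming and breaking bonds in the imaginary mode, and C2-C8 makes up 48% of the stretching of the two forming and breaking bonds in the imaginary mode. The path opens with C2-C8 at 1.53 Å at the reactant end of the path. The saddle point then has C2-C8 at 1.90 Å at the transition state. The forecast of 2.12 Å for C2-C8 was 0.22 Å too long. On the other side of the migrating carbon, the saddle point has C2-C7 at 1.89 Å. The forecast of 2.22 Å for C2-C7 was 0.33 Å too long. The finished bond has C2-C7 at 1.52 Å at the product end of the path.

By bond order is meant the Wiberg bond order in the IAO basis, by charge the IAO charge, at B3LYP-D3(BJ)/def2-SVP. The two bonds to the migrating carbon carry a bond order of 0.42 for C2-C7 at the transition state and a bond order of 0.42 for C2-C8. Around the ring stand a bond order of 1.32 for C8-C4 and a bond order of 1.37 for C5-C1. The other pair of ring bonds has a bond order of 1.37 for C7-C5 and a bond order of 1.40 for C1-C4. As for the progress of the two bonds at C2, C2-C7 has covered 44% of the way to its product bond order, and C2-C8 has covered 55% of the way to its product bond order. The two forming and breaking bonds have made 49% of their change in bond order on average, with a synchronicity of 0.90 at the transition state. The blind forecast that the transition state would be central holds: the transition state is central. C2-C7 at the transition state, 1.89 Å, and C2-C8, 1.90 Å, are about the same.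

What remains is the height of the barrier. Energies are given in electronic energy at ωB97M-V/def2-TZVP//B3LYP-D3(BJ)/def2-SVP in the gas phase, unless something else is named, and a barrier is counted from the reactant at its lowest located minimum. Turning to the surroundings, going from the gas phase to the SMD (solvation model based on density) continuum model of acetonitrile at B3LYP-D3(BJ)/def2-SVP, in electronic energy, moves the barrier, counted from the reactant at its lowest located minimum, by 0.4 kcal/mol, which counts as about the same. Likewise, going from the gas phase to the SMD (solvation model based on density) continuum model of toluene at B3LYP-D3(BJ)/def2-SVP, in electronic energy, moves the barrier, counted from the reactant at its lowest located minimum, by 0.2 kcal/mol, which counts as about the same. On the geometries optimised at B3LYP-D3(BJ)/def2-SVP, the saddle point's and those of the minima on both sides, the barrier in electronic energy above the reactant at its lowest located minimum in the gas phase comes to 29.1 kcal/mol at B3LYP-D3(BJ)/def2-SVP, 29.6 kcal/mol at B3LYP-D3(BJ)/def2-TZVP, 27.5 kcal/mol at PBE0-D3(BJ)/def2-SVP, 27.9 kcal/mol at PBE0-D3(BJ)/def2-TZVP and 31.0 kcal/mol at ωB97M-V/def2-TZVP. The blind forecast of 28.0 kcal/mol for the barrier in electronic energy above the reactant at its lowest located minimum at ωB97M-V/def2-TZVP//B3LYP-D3(BJ)/def2-SVP in the gas phase was 3.0 kcal/mol too low.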